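In `COC[C:2](COC)=[C:9]=O.[CH:1]#[CH:6]>>COC[C:2]1(COC)[C:9](=O)[CH:1]=[CH:6]1`, two bonds have to be made, C2-C6 and C9-C1, and none is broken outright. C2-C9 drops to a single bond, and C1-C6 drops from a triple bond to a double bond.

The step drawn here, read from left to right, is a [2+2] cycloaddition of a ketene with an alkyne to a cyclobutenone.

What are the two molecules? The ketene `COC[C:2](=[C:9]=O)COC` has a short linear run of atoms at its reactive end: C2 is doubly bonded to C9, and C9 is doubly bonded to an oxygen atom. The alkyne `[CH:1]#[CH:6]` is the plainest of its kind, two carbon atoms, C1 and C6, joined by a triple bond.

What stands on the reacting atoms? C2 bears two identical methoxymethyl groups, each attached through its methylene carbon, and each with an ether oxygen that carries a methyl group. C9 bears its oxygen atom and no substituent. C1 and C6 each bear one hydrogen atom.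

Which atom meets which? C2, the substituted end of the ketene, is joined to C6. C9, the carbon that holds the oxygen, is joined to C1. Both alkyne carbons carry hydrogen, so the labels alone tell them apart.

What is new in the product? In `COC[C:2]1(COC)[CH:6]=[CH:1][C:9]1=O`, the bonds C2-C6 and C9-C1 close a four-membered carbon ring. C9 is now a ring ketone carbon, C2 has four carbon neighbours, including its two methoxymethyl groups, and C1 and C6 form the ring's double bond, each still with its hydrogen atom.

The geometries come from B3LYP-D3(BJ)/def2-SVP; the barriers, electronic energies in the gas phase, count from the separated molecules. From B3LYP-D3(BJ)/def2-SVP to B3LYP-D3(BJ)/def2-TZVP this step's barrier goes from 27.9 kcal/mol to 31.7 kcal/mol: by +3.8 kcal/mol. The class's own record, 65 steps computed alike: a median move of +2.9 kcal/mol, eight of ten from +2.1 kcal/mol to +3.7 kcal/mol: this step lies over the upper end of that span. What to allow for on a next step of this class computed alike: 0.8 kcal/mol around the barrier at B3LYP-D3(BJ)/def2-SVP with the class's median added, as in eight of ten or more of these steps. On this step itself 27.9 kcal/mol with the median added gives 30.8 kcal/mol, 0.9 kcal/mol from the 31.7 kcal/mol at B3LYP-D3(BJ)/def2-TZVP: outside that allowance; without the median added the miss is 3.8 kcal/mol; this step is one of the 65 steps counted.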